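In `C[C@@H]([CH:10]=[O:5])[C@H](C)CC.O1CC[C:8](=[CH:11]C1)[N:2]1CCC[C@H]1[C:1](=O)[OH:3]>>[C:1](=O)([O-:3])[C@@H]1CCC/[N+:2]1=[C:8]1/[C@H:11](COCC1)[C@@H:10]([C@H](C)[C@@H](CC)C)[OH:5]` two bonds form, C10-C11 and O5-H3, and one breaks, H3-O3. What happens here is an addition of a proline enamine to an aldehyde. C10 is the aldehyde carbon of the substrate, and C11 is the ring carbon of the pyranone proline enamine that is double-bonded to C8. H3 is bonded to the acid oxygen O3 in the reactant and to O5 in the product. C8-C11 becomes single, N2-C8 turns into a double bond, and C10-O5 becomes a single bond. The two reactants become a single product that bears a formal positive charge on N2 and a formal negative charge on O3. C10 and C11 are drawn as new stereocentres in the product.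

How high is the saddle point between these structures? Does its height stay one number when the kind of energy or the zero of the count is changed? And where does the product stand in energy?

Throughout, gas-phase electronic energy is meant, measured from the isolated molecules, if nothing else is said. OrbMol v2 (a neural network potential) supplied energies and geometries. The saddle point of this step has a barrier that comes to 9.5 kcal/mol in electronic energy above the separated molecules. The barrier is that of one initial conformer.

What becomes of this number once vibrations and the standard state enter? The treatment of low modes after Grimme gives each vibration an entropy between that of a harmonic oscillator and that of a free rotor, the closer to the rotor the softer the vibration, while zero-point energy and enthalpy stay harmonic. With that treatment the saddle point carries a barrier that comes to 25.3 kcal/mol in free energy (low modes after Grimme, 1 atm and 298 K) above the separated molecules. On the scale of free energy, the barrier counted from the separate molecules is 15.8 kcal/mol above its value in electronic energy.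

From where is the barrier counted, and what changes when the substrate and the pyranone proline enamine are taken as one unit? Taken that way, the saddle point has a barrier that comes to 20.4 kcal/mol in electronic energy above the complex of both partners. From the two partners' complex the electronic barrier is 10.9 kcal/mol higher than from the separated molecules. The companion figure is a barrier that comes to 21.5 kcal/mol in free energy above the two partners' complex.

This step has a reaction energy of 0.8 kcal/mol in electronic energy between the minima at either end (from the complex, not from the isolated molecules). The potential was built to copy ωB97M-V with def2-TZVPD. A correction fitted to DFT on related steps lowered the energy of the saddle point by three tenths of a kcal/mol.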